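A: Take this step: `[Pd+:5]([c:1]1ccc([C@H](S(=O)(=O)O)C(Nc2sc3ccccc3n2)=O)cc1)(<-[OH:4][B-:3]1([c:2]2ccc(cc2)F)OCCO1)<-[P:6](C(C)(C)C)(C(C)(C)C)C(C)(C)C>>[Pd:5](<-[P:6](C(C)(C)C)(C(C)(C)C)C(C)(C)C)([c:1]1ccc(cc1)[C@H](S(=O)(O)=O)C(Nc1sc2ccccc2n1)=O)([c:2]1ccc(cc1)F)<-[OH:4][B:3]1OCCO1`

B: The bond Pd5-C2 is completed, and C2-B3 is lost.

A: As drawn, the step is a transmetalation from a bound boronate.

B: Where do the numbers come from?

A: The geometries and energies rest on the neural network potential OrbMol v2.

B: What holds the metal?

A: The phosphine is tri-tert-butylphosphine, bound through P6. Pd5 also carries the aryl carbon C1 and the hydroxyl oxygen O4, and the whole complex is neutral. The para carbon of the C1 ring bears a stereocentre with a sulfonic acid and an amide leading to a benzothiazole.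

B: And what sits on boron?

A: B3 is negatively charged. It carries O4, the fluorophenyl ring through C2, and the oxygens of a five-membered ring closed by an ethylene bridge. C2 already touches Pd5 at the start, though the drawing shows no bond between the two.

B: The forecaster saw an electron-poor palladium and an activated boronate whose negative charge made the ipso carbon C2 nucleophilic. It reasoned that the bridge through O4 already held C2 against the metal, leaving little reorganisation beyond C2 sliding across while B3 flattened towards a neutral ring still tethered through O4. It judged that the para fluorine took only a little from the nucleophilicity of the ring, while the ring of palladium, oxygen, boron and carbon carried some strain at the saddle and the large phosphine resisted full approach, which pointed to a modest barrier. It called the reaction clearly downhill, with a strong palladium-aryl bond forming and charge separation removed as the borate became neutral and oxygen donation to boron returned. Against this it weighed the aryl sitting opposite the phosphine, both strong donors, and O4 becoming a weak donor opposite C1 on a neutral boron. It placed the saddle early to central, with the contact to palladium partly shortened and the carbon-boron bond partly stretched.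

A: Barriers count from the starting form, in gas-phase electronic energy.

B: How far up does the step go?

A: It takes a climb of 8.6 kcal/mol to the saddle point. A single starting conformer lies behind the barrier.

B: And the forecast of that climb?

A: For the barrier the guess came to 9.0 kcal/mol, 0.4 kcal/mol too high.

B: Where does the step finish?

A: The step ends 4.6 kcal/mol below its start. The final form then faces a return barrier of 13.2 kcal/mol. On the end minus the start the forecaster said -14.0 kcal/mol, which is 9.4 kcal/mol too low.

B: What of the forming bond?

A: Pd5-C2 is 2.33 Å in the starting form, 2.13 Å at the top of the barrier and 2.02 Å in the final form. On the forming bond at the transition state the forecaster gave 2.22 Å, which is 0.09 Å too long.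

B: And the breaking bond?

A: In the starting form C2-B3 is 1.64 Å, at the top of the barrier 1.98 Å. On the breaking bond at the saddle point the forecaster said 1.92 Å, which is 0.06 Å too short.

B: What else moves around the metal and boron?

A: At the top of the barrier B3-O4 measures 1.46 Å; it is 1.55 Å in the starting form and 1.39 Å in the final form. Pd5-P6 passes from 2.35 Å through 2.40 Å at the top of the barrier to 2.49 Å. In the starting form Pd5-O4 is 2.16 Å, at the top of the barrier 2.21 Å.

B: How do the atoms on the metal lie?

A: At the top of the barrier the four atoms on Pd5 pair off, C2 across from P6 and O4 across from C1. The angle C1-Pd5-O4 passes from 165° in the starting form to 162° at the top of the barrier and to 163° in the final form. The angle C1-Pd5-C2 passes from 97° in the starting form to 86° at the top of the barrier and to 80° in the final form.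

B: What stands behind the source?

A: The potential aims to copy ωB97M-V with def2-TZVPD.

B: And what stays open?

A: No further arrangement of the groups round palladium was computed.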